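`c1[c:2]([Cl:6])[c:8]([cH:7]cc1Cl)-[c:9]1[c:1](nc(NC(CC)CC)c([n:4]1)OC)[O:5]C`

How high is the barrier to turning about C9-C8 in this molecule? The answer starts from the drawing: `c1[c:2]([Cl:6])[c:8]([cH:7]cc1Cl)-[c:9]1[c:1](nc(NC(CC)CC)c([n:4]1)OC)[O:5]C`

The moving bond C9-C8 joins a pyrazine ring, which carries two methoxy groups and an amino group, to a dichlorophenyl ring. The motion is a biaryl-type turn through the plane. Around C9-C8, N4 is bare, C1 bears a methoxy group, C7 bears a hydrogen and C2 bears a chlorine. In the flat form C1 lines up with C7, and N4 with C2. A neural network potential named OrbMol v2 supplied both geometries and energies.

A forecaster studied the drawing and judged this flat form the kinder of the two planar arrangements, because O5 and Cl6 sat on opposite sides. Cl6 faced N4, which carried no hydrogen, so the forecaster took that contact as modest in size, though still unfavourable, with the nitrogen lone pair repelling the electron density of the chlorine. On the other edge O5 faced H7, and the forecaster pictured the methoxy methyl turned away from the aryl ring, leaving O5 to present only its lone pairs in a tight but faintly attractive contact. Regained conjugation between the rings was counted as offsetting part of the strain, and the ring angles were allowed to splay outward to ease both contacts. The forecaster therefore settled on a twisted minimum held by the chlorine and the methoxy together, with a low barrier through the plane, well below that of a biaryl with a true hydrogen opposite the chlorine and a substituent on each side.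

The calculation then followed the turn from the outset to the finish. The twist about C9-C8 reads 0° at the top, against about 55° at the outset and about 55° at the finish. The torsion angle C1-C9-C8-C2 is 180° at the top. The potential was built to copy ωB97M-V/def2-TZVPD. On the edge where C1 faces C7, the closest contact at the top is O5···H7 at 1.99 Å. Where N4 passes C2, the nearest approach is N4···Cl6 at 2.87 Å. At the top the angle C9-C8-C2 comes to 125°; it is 122° at the outset and 123° at the finish. C9-C8 comes to 1.49 Å at the top, against 1.48 Å at the outset and 1.48 Å at the finish. Barriers start from the first minimum, in gas-phase electronic energy. The answer is a climb of 6.7 kcal/mol to the saddle point. One starting conformer stands behind the barrier. The end lies at 0.1 kcal/mol against the start, which counts as level.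

Two verdicts follow. The guess for the barrier, 3.5 kcal/mol, came out 3.2 kcal/mol too low. On the twist at the start the forecaster said 53°, which is about 2° too narrow. Only this passage was computed, not the one that brings C1 past C2.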